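`N[C:4](N)=[N:3][CH2:5][NH2:7]`

Study note, drawing first: two amino groups sit on C4, which is also double-bonded to N3, and next door C5 is a methylene carrying the amino nitrogen N7, in `N[C:4](N)=[N:3][CH2:5][NH2:7]>>N[C:4](N)([N:3]=[CH2:5])[NH2:7]`.

A carbon-nitrogen bond forms, a carbon-nitrogen bond breaks, a carbon-nitrogen single bond becomes a double bond and a carbon-nitrogen double bond becomes a single bond: this step and the other members of its class, steps that start from one molecule, taken from a public data set and computed anew, share this pattern of bonds. The class takes in which changing bonds share an atom and leaves out all else in a structure; in size the members go up to 10 non-hydrogen atoms.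

The reactant is a guanidine with an aminomethyl group on N3, four nitrogens and two carbons in all, and neutral as drawn. N3 bears C4 and C5 and no hydrogen; C5 bears N3, N7 and two hydrogens; N7 bears C5 and two hydrogens. Along the chain, N7 stands three bonds from C4, with C5 and N3 between them. One molecule goes in, one comes out, and nothing leaves: the two sides are isomers. The amino group on C5 ends up on C4: C4-N7 forms and C5-N7 breaks. C4-N3 drops to a single bond and C5-N3 rises to a double bond. The reacting atoms C4, N3, C5 and N7 form a ring of four atoms at the saddle point. New in the product: C4 carries three amino groups plus N3, four nitrogens on one carbon, and C5 is a methylene end on the double bond to N3.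

Electronic energies in the gas phase, barriers from the minimum at the reactant end of the path; both levels on geometries from B3LYP-D3(BJ)/def2-SVP.

Between B3LYP/def2-SVP and B3LYP-D3(BJ)/def2-SVP this step's barrier moves by -0.7 kcal/mol: from 71.0 kcal/mol to 70.3 kcal/mol. Over 116 steps of the class, computed alike, that change has a median of -0.7 kcal/mol; its middle eight tenths run from -2.3 kcal/mol to 0.0 kcal/mol: this step lies inside that span. A median move of -0.7 kcal/mol is less than the scatter around it: the allowance counts for more than the median; for a next step computed alike expect the barrier at B3LYP-D3(BJ)/def2-SVP within 1.6 kcal/mol of its barrier at B3LYP/def2-SVP plus the class's median: the sum lay that near in eight of ten or more of the steps counted. Left as it stands, this step's 71.0 kcal/mol at B3LYP/def2-SVP lies 0.7 kcal/mol from its barrier at B3LYP-D3(BJ)/def2-SVP; once the median is added the distance is 0.0 kcal/mol (the sum: 70.3 kcal/mol): within the allowance. The 116 steps counted include this step.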